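What could the forecaster see, and what could it not? The forecaster saw the structures, the bonds that change, the level and the medium. Every number of the calculation stayed hidden from it.

The step as drawn is `[H]/[N:8]=[C:1](\[CH:5]=O)[CH:2]=[C:6](N)N>>N[C:6](N)([CH:5]=O)[CH:2]=[C:1]=[NH:8]`. Read from the drawing, the left side holds a chain of three carbons, C1, C2 and C6. C1 carries the formyl carbon C5 and is doubly bonded to the nitrogen N8. C2 is doubly bonded to C6, and C6 bears two amino groups. On the right side C5 sits on C6, which now has four single bonds, and C1 stands between C2 and N8 with a double bond to each. So C6-C5 forms and C1-C5 breaks, while C1-C2 rises to a double bond and C6-C2 drops to a single bond. One bond forms and one breaks, and the carbon C5 takes part in both.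

What could be expected from the drawing alone? The forecaster reasoned that the formyl group would shift from one end of the chain to the other. The forecaster mistakenly argued that the two amino groups should make C6 a strongly nucleophilic carbon, when in fact they make the far carbon C2 the nucleophilic one. It reasoned that C5 would be the natural electrophile. On that view of C6, the polar push and pull should lower the barrier below that of an unpolarized acyl shift. Against this, C1 would give up its conjugation. The forecaster expected the product to lie above the reactant. The transition state should therefore resemble the product and come late. The new bond should be somewhat more developed than the old one is broken. The forecaster guessed one figure for the barrier. It expected C1-C5 to be stretched at the saddle point and C6-C5 to be slightly shorter than that.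

Now the calculation, one question at a time. What has to be known about the breaking bond is its length at two points of the path. The optimised geometries give C1-C5 at 1.51 Å at the reactant end of the path and C1-C5 at 1.98 Å at the transition state. The forecast of 2.15 Å for C1-C5 is 0.17 Å longer than the calculated value.

The forming bond needs the same two points, taken from the other side of the saddle. Here the calculation has C6-C5 at 1.54 Å at the product end of the path and C6-C5 at 2.15 Å at the transition state. The forecast of 2.05 Å for C6-C5 is 0.10 Å shorter than the calculated value and counts as a hit. But the guess that C6-C5 would be shorter than C1-C5 at the saddle point does not hold.

A distance alone leaves open how much bonding exists at that geometry, so a second measure is needed. Bond orders are Wiberg bond orders in the IAO basis and charges are IAO charges, at B3LYP-D3(BJ)/def2-SVP. The two bonds at the migrating carbon appear as C6-C5 with a bond order of 0.31 at the transition state and C1-C5 with a bond order of 0.40. What of the three bonds along the rest of the skeleton? The same geometry has C1-C2 with a bond order of 1.62, C1-N8 with a bond order of 1.79 and C6-C2 with a bond order of 1.02.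

How far has each of the two main bonds travelled on its way? C6-C5 has covered 33% of the way to its product bond order, and C1-C5 has covered 61% of the way to its product bond order. The guess that the new bond would be more developed than the old one is broken does not hold. On average the two forming and breaking bonds stand at 47% of their change in bond order. The blind forecast that the transition state would be late does not hold: the saddle point is central.

Does anything interrupt the path between its two minima? Along the path the bonds change in one stage.

What do the three carbons carry, each compared with itself? For the migrating carbon the calculation has 0.25 e on C5 at the reactant end of the path and 0.08 e on C5 at the transition state. Its old partner shows 0.10 e on C1 at the reactant end of the path and 0.18 e on C1 at the transition state. Its new partner shows 0.27 e on C6 at the reactant end of the path and 0.30 e on C6 at the transition state.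

Only the energies remain, and they need a convention before any of them means anything. Energies are given in electronic energy at ωB97M-V/def2-TZVP//B3LYP-D3(BJ)/def2-SVP in the gas phase, unless something else is named, and a barrier is counted from the minimum at the reactant end of the path. How do the two ends of the path compare? The step carries a 20.7 kcal/mol reaction energy in electronic energy between the minima at the two ends of the path at ωB97M-V/def2-TZVP//B3LYP-D3(BJ)/def2-SVP in the gas phase.

The last question is the height of the saddle point itself. On the geometries optimised at B3LYP-D3(BJ)/def2-SVP, the saddle point's and those of the minima on both sides, the barrier in electronic energy above the minimum at the reactant end of the path in the gas phase comes to 73.5 kcal/mol at B3LYP-D3(BJ)/def2-SVP, 74.1 kcal/mol at M06-2X/def2-TZVP and 74.5 kcal/mol at ωB97M-V/def2-TZVP. The blind forecast of 35.0 kcal/mol for the barrier in electronic energy above the minimum at the reactant end of the path at ωB97M-V/def2-TZVP//B3LYP-D3(BJ)/def2-SVP in the gas phase lies 39.5 kcal/mol under the calculated value.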